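The bonds to be made and broken are those between the named atoms of `C/[CH:9]=[C:7](/C)[CH2:1][CH2:6][NH2:3]>>C[CH2:9][C:7](C)=[CH2:1].[NH:3]=[CH2:6]`. This step is classed by the bonds that change in it: a carbon-hydrogen bond forms, a carbon-carbon bond breaks, a hydrogen-nitrogen bond breaks, a carbon-carbon single bond becomes a double bond, a carbon-nitrogen single bond becomes a double bond and a carbon-carbon double bond becomes a single bond; the other members are steps that start from one molecule, taken from two public data sets and computed anew, that share this pattern. The class takes in which changing bonds share an atom and leaves out all else in a structure; in size the members go up to 10 non-hydrogen atoms. The reactant `C/[CH:9]=[C:7](/C)[CH2:1][CH2:6][NH2:3]` is a primary amine that carries a carbon-carbon double bond in its chain. That double bond joins C9, which bears a methyl group and one hydrogen, to C7, which bears a methyl group and C1. C1 and C6 are methylene carbons linking C7 to N3, and N3 bears H3 and a second hydrogen. The N3-H3 bond breaks and the new C9-H3 bond forms. C1-C6 breaks, and this cuts the chain into two molecules. C6-N3 rises to a double bond, C1-C7 rises to a double bond, and C7-C9 drops to a single bond. At the saddle point the reacting atoms form a ring of six atoms: C9, C7, C1, C6, N3 and H3. One product, `[CH2:6]=[NH:3]`, is methanimine, with C6 as a methylene carbon doubly bonded to N3, which bears one hydrogen. The other, `[CH2:1]=[C:7](C)[CH2:9]C`, is an alkene with a terminal methylene at C1, and C9 now bears the former H3 as part of an ethyl group on C7. Geometries from B3LYP-D3(BJ)/def2-SVP; on them electronic energies in the gas phase, barriers from the minimum at the reactant end of the path. This step's barrier is 53.1 kcal/mol at M06-2X/def2-TZVP and 54.3 kcal/mol at ωB97M-V/def2-TZVP: it moves by +1.2 kcal/mol. The class's own record, 62 steps computed alike: a median move of +1.4 kcal/mol, eight of ten from -0.2 kcal/mol to +2.1 kcal/mol: this step lies inside that span. The class's median move, +1.4 kcal/mol, is smaller than the allowance, so it is the allowance that counts; what carries over to a next step computed alike is the barrier at M06-2X/def2-TZVP plus the class's median, with an allowance of 1.6 kcal/mol, as an estimate of the barrier at ωB97M-V/def2-TZVP: in the class itself that held for eight of ten or more of the steps. Taken as it is, this step's barrier at M06-2X/def2-TZVP misses the one at ωB97M-V/def2-TZVP by 1.2 kcal/mol; the class's median added gives a sum of 54.5 kcal/mol, 0.2 kcal/mol away: within the allowance. This step is itself among the 62 steps counted.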